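A four-membered lactone ring was the first thing the forecaster thought about. The step as drawn is `CC(=O)O/C(C)=[C:3]1/[CH2:7][C:2](=O)[O:9]1>>CC(=O)OC(C)=[C:3]=[CH2:7].O=[C:2]=[O:9]`. As drawn, from left to right, this step is a loss of carbon dioxide from a 4-alkylidene beta-lactone to an allene.

Read the left side from the ring. C2 is the carbonyl carbon, and it is bonded to C7 and to the ring oxygen O9. O9 is bonded to C3, and C3 is bonded to C7, a methylene carbon, which closes a ring of four atoms. Outside the ring, C3 carries a double bond to a carbon that bears a methyl group and an acetoxy group.

On the right side the ring is gone. C7-C2 and O9-C3 break, and those are the two bonds to watch. C2 and O9 leave with the carbonyl oxygen as carbon dioxide, so C2-O9 rises to a double bond. C3 and C7 stay with the rest of the molecule, and C7-C3 rises to a double bond in the allene.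

The forecaster argued that two strong bonds would have to stretch at once in a small ring. It judged the overlap in such a four-centre shift to be poor. The forecaster expected the cost of the step to lie there. It thought the formation of carbon dioxide should supply a driving force.

The forecaster reasoned that the group on the exocyclic carbon should give some help as O9-C3 stretched. It thought positive charge at C3 would spread into the emerging allene. It thought negative charge on O9 would be shared with the other oxygen of the nascent carbon dioxide. The forecaster concluded that O9-C3 should be stretched further than C7-C2 at the transition state. It mistook C7, which is both allylic and alpha to the lactone carbonyl, for an unactivated carbon and expected C7-C2 to trail. It guessed a figure for each of these two lengths and one for the barrier. It pictured a transition state roughly midway between the ring and the separated fragments. It expected the ring to be open there and the carbon dioxide to be still bent.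

The calculation comes next, and the energy of the step is the first thing to ask about. The level is ωB97M-V/def2-TZVP//B3LYP-D3(BJ)/def2-SVP in the gas phase and the energies are given in electronic energy with zero-point energy, unless something else is named; a barrier is counted from the minimum at the reactant end of the path. The whole step comes with a reaction energy of -4.1 kcal/mol in electronic energy with zero-point energy between the minima at the two ends of the path at ωB97M-V/def2-TZVP//B3LYP-D3(BJ)/def2-SVP in the gas phase. The climb comes out as a barrier of 50.1 kcal/mol in electronic energy with zero-point energy above the minimum at the reactant end of the path at ωB97M-V/def2-TZVP//B3LYP-D3(BJ)/def2-SVP in the gas phase. The blind forecast of 38.0 kcal/mol for the barrier in electronic energy with zero-point energy above the minimum at the reactant end of the path at ωB97M-V/def2-TZVP//B3LYP-D3(BJ)/def2-SVP in the gas phase was 12.1 kcal/mol too low.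

The next question is the geometry at the point where the ring comes apart. The saddle point has a single imaginary frequency of 824i cm-1. The path starts with C7-C2 at 1.54 Å at the reactant end of the path and arrives at C7-C2 at 1.83 Å at the transition state. The forecast of 2.05 Å for C7-C2 was 0.22 Å too long. On the oxygen side the two points are O9-C3 at 1.41 Å at the reactant end of the path and O9-C3 at 2.09 Å at the transition state. The forecast of 2.15 Å for O9-C3 was 0.06 Å too long, which counts as a hit.

The motion at the saddle point comes next. C7-C2 makes up 64% of the stretching of the two breaking bonds in the imaginary mode, and O9-C3 makes up 36% of the stretching of the two breaking bonds in the imaginary mode.

Charges are IAO charges and bond orders are Wiberg bond orders in the IAO basis, at B3LYP-D3(BJ)/def2-SVP. How far have the bonds come at that point? The two breaking bonds show a C7-C2 bond order of 0.51 at the transition state and an O9-C3 bond order of 0.22. The other two bonds of the ring show a C7-C3 bond order of 1.34 and a C2-O9 bond order of 1.47. C7-C2 has covered 46% of the way to its product bond order, and O9-C3 has covered 78% of the way to its product bond order. On average the two breaking bonds stand at 62% of their change in bond order. The blind forecast that the transition state would be central does not hold: this is a late transition state.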